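Across `C[C:7](=[O:8])[CH:9]=[C:6]=[O:2].CS[C:10]#[CH:1]>>CS[c:10]1[c:6](=[O:2])[cH:9][c:7](C)[o:8][cH:1]1`, two bonds have to be made, O8-C1 and C6-C10, and every other bond that changes keeps its two atoms. The step drawn here, read from left to right, is a [4+2] cycloaddition of an alpha-oxoketene with an alkyne to a 4H-pyran-4-one.

What is the left-hand molecule, `C[C:7](=[O:8])[CH:9]=[C:6]=[O:2]`? It carries a methyl group on C7, and C7 is doubly bonded to O8. C7 is singly bonded to C9, a carbon that bears one hydrogen. C9 is doubly bonded to C6, and C6 is doubly bonded to O2, which completes the ketene unit. The chain O8, C7, C9, C6 is the four-atom partner, with O8 and C6 as its ends.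

What is the other molecule, `[CH:1]#[C:10]SC`? A triple bond joins C10 to C1. C10 bears a methylthio group through its sulfur atom, and C1 is the terminal carbon with one hydrogen.

Which end of the alkyne goes to which end of the chain? As drawn, O8 bonds to C1, the carbon with the hydrogen, and C6 bonds to C10, the carbon with the sulfur.

What becomes of the bonds between those ends? O8-C7 drops to a single bond. C7-C9 rises to a double bond. C9-C6 drops to a single bond. C1-C10 drops to a double bond.

What is new in the product, `CS[c:10]1[cH:1][o:8][c:7](C)[cH:9][c:6]1=[O:2]`? A six-membered ring closes through O8, C7, C9, C6, C10 and C1, with O8 as its ring oxygen. C6 now bears O2 as the ring carbonyl and has C10 as a new neighbour, and C1 now bears O8 beside its hydrogen.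

Electronic energies in the gas phase, barriers from the separated molecules; both levels on geometries from B3LYP-D3(BJ)/def2-SVP. This step's barrier reads 14.9 kcal/mol at B3LYP-D3(BJ)/def2-SVP and 19.0 kcal/mol at B3LYP-D3(BJ)/def2-TZVP, a move by +4.1 kcal/mol. Among the 47 steps of its class computed alike the median move is +3.4 kcal/mol; between +2.9 kcal/mol and +4.1 kcal/mol lie eight of ten: this step lies at the upper edge of that span. The barrier at B3LYP-D3(BJ)/def2-SVP with the class's median added came within 0.7 kcal/mol of the barrier at B3LYP-D3(BJ)/def2-TZVP in eight of ten or more of these steps: allow for as much on a next step of the class. Held against this step: the sum, 18.3 kcal/mol, lies 0.7 kcal/mol from the barrier at B3LYP-D3(BJ)/def2-TZVP, 19.0 kcal/mol: inside the allowance.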